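A: Here is the step as drawn: `C[Si](C)(C)C[C:4]1=[CH:2][CH2:9][C:3]1=O>>C[Si](C)(C)C[C:4]([CH:2]=[CH2:9])=[C:3]=O`.

B: What sits on the atoms that react?

A: C4 carries the trimethylsilylmethyl group, and C3 next to it carries the carbonyl oxygen. C2 has one hydrogen and C9 has two.

B: And the ring?

A: Four carbons make up the ring on the left: C4, C2, C9 and C3, in that sequence around it, with a double bond between C4 and C2. The silicon stands outside the ring, one methylene carbon away from C4.

B: What does the right-hand side show?

A: An open chain. C3 and C9 are bonded on the left and apart on the right, so the ring is gone. In the product C3 carries two double bonds, one to oxygen and one to C4: a ketene. C2 and C9 are joined by a double bond and make up a vinyl group on C4.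

B: Which bonds have to change, then?

A: C3-C9 breaks, and it is the only bond lost. C3-C4 rises to a double bond, C2-C9 rises to a double bond, and C4-C2 drops to a single bond.

B: Does the group on C4 take part in any of that?

A: As drawn, its bonds stand unchanged on both sides, and the same goes for the silicon and its three methyl groups. Both sides hold the same atoms, so one molecule simply opens into an isomer.

B: How high is the pass for that opening?

A: No structure was relaxed in a solvent: each number there rests on single points at the gas-phase geometries and is set against the gas phase; energies are electronic, at B3LYP-D3(BJ)/def2-SVP, the barrier counted from the minimum at the reactant end of the path; 0.5 kcal/mol or less counts as about the same. In the calculation the ring opening at C3-C9 has a barrier of 27.6 kcal/mol in the gas phase.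

B: The bond that breaks there joins the carbonyl carbon C3 to the methylene carbon C9.

A: The conductor-like model raises the barrier by 0.9 kcal/mol in acetonitrile and raises it by 0.5 kcal/mol in toluene: the second counts as about the same as in the gas phase.

B: C3 is the carbon that ends up in the ketene, bonded to oxygen and to C4.

A: SMD raises the barrier by 1.4 kcal/mol in acetonitrile and raises it by 1.2 kcal/mol in toluene.

B: The two continuum models part most for toluene: SMD gives a barrier 0.7 kcal/mol higher than the conductor-like model.

A: Charges are IAO charges. The labelled atoms are C2, C3, C4 and C9, the carbons of the drawn ring: C3-C9 breaks, C3-C4 and C2-C9 rise to double bonds, and C4-C2 drops to a single bond.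

B: At the transition state the labelled atoms bear about as much charge, signs aside, as at the reactant end of the path.

A: Take 100 steps computed alike whose labelled atoms bear about as much charge, signs aside, at the transition state: acetonitrile in the conductor-like model lowers the barrier in 51 of them, leaves it about the same in 33 and raises it in 16; this step is among the 16 with the higher barrier; in SMD acetonitrile raises this step's barrier.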